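`COC(=O)[c:5]1[n:6][n:4][cH:10][n:7][n:11]1.C[C:2]#[CH:8]`

The six-membered ring holds four nitrogen atoms and two carbon atoms. C5 carries the ester group and has N6 and N11 as neighbours; C10 carries a hydrogen and has N4 and N7 as neighbours. On the alkyne, C2 carries the methyl group and C8 is the terminal carbon with its hydrogen. The step as drawn is `COC(=O)[c:5]1[n:6][n:4][cH:10][n:7][n:11]1.C[C:2]#[CH:8]>>COC(=O)[C@@:5]12[N:6]=[N:4][C@@H:10]([N:7]=[N:11]1)[C:2](C)=[CH:8]2`.

As drawn, from left to right, this step is a Diels-Alder reaction of an azine with an alkyne.

C5-C8 and C10-C2 form, C2-C8 drops from a triple to a double bond, and in the drawn product N6-N4 and N11-N7 gain double-bond character.

Which of the two new bonds should close ahead of the other? The forecaster reasoned, mistakenly, that the ester group would make C5 the more electrophilic ring carbon; such a π acceptor favours the far carbon, C10, in that role. It reasoned that the methyl group would make C8 the more nucleophilic end of the alkyne. The forecaster concluded that C5-C8 would form earlier and that C10-C2 would lag.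

How hard should the step be, and what should its course look like? A simple alkyne with only a weak donor should be a poor partner for the ring. The forecaster expected a central transition state, since the bond in the lead should be well along by then. It expected a single transition state in one continuous stage, with no intermediate.

Now the path, from the reactant end. What follows is electronic energy at B3LYP-D3(BJ)/def2-SVP in the gas phase, with each barrier counted from the complex of the two partners, wherever nothing else is named. Bond orders are Wiberg bond orders in the IAO basis and charges are IAO charges.

The atoms to watch are C5 with C8 and C10 with C2. At 24% of the stretch of the path in which the bonds change, the electronic energy at B3LYP-D3(BJ)/def2-SVP in the gas phase is 14.9 kcal/mol above the complex of the two partners, with C5-C8 at 2.33 Å (bond order 0.16), C10-C2 at 2.45 Å (0.13).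

Where does the transition state lie? 42% of the stretch of the path in which the bonds change lies before the transition state. The blind forecast that the transition state would be central does not hold: early or late is judged here by the bond orders: on average the two forming bonds have come 30% of their way at the transition state (early under 40%, late over 60%), which makes it early; the place on the way, in per cent of the stretch, is a second measure.

How high is the climb to it? The calculation gives a 20.1 kcal/mol barrier at ωB97M-V/def2-TZVP//B3LYP-D3(BJ)/def2-SVP in the gas phase, in electronic energy, above the complex of the two partners. Beside it stands an 18.0 kcal/mol barrier at B3LYP-D3(BJ)/def2-SVP in the gas phase, in electronic energy, above the complex of the two partners. The blind forecast of 22.0 kcal/mol for the barrier in electronic energy above the complex of the two partners at B3LYP-D3(BJ)/def2-SVP in the gas phase was 4.0 kcal/mol too high.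

Take C5-C8 and C10-C2 one at a time. C5-C8 is half changed at 54% of the stretch of the path in which the bonds change, and C10-C2 is half changed at 58% of that stretch. The blind forecast that C5-C8 would change before C10-C2 along the path stays open: the calculation does not settle it.

Next, the shape of the path. The forecast that the path would run in one stage holds: along the path the bonds change in one stage.

C5 with C8 and C10 with C2 are the atoms to read once more. At 98% of the stretch of the path in which the bonds change, the electronic energy at B3LYP-D3(BJ)/def2-SVP in the gas phase is 29.3 kcal/mol below the complex of the two partners, with C5-C8 at 1.57 Å (bond order 0.97), C10-C2 at 1.57 Å (0.95).

From the point at 98% of that stretch the energy has 7.2 kcal/mol yet to fall to the minimum at the product end of the path. The step has a -36.5 kcal/mol reaction energy at B3LYP-D3(BJ)/def2-SVP in the gas phase, in electronic energy, between the minima at the two ends of the path.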